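Which groups sit on the reacting atoms? One molecule is the diene `C/[CH:1]=[CH:3]/[CH:7]=[CH:6]/C#N`, an open chain of the carbons C1, C3, C7 and C6. A methyl group hangs on C1 at one end of that chain, and a cyano group hangs on C6 at the other. C3 and C7, the two inner carbons, carry hydrogen alone. The partner is the alkyne `C[C:5]#[C:8]C#N`. Its triple bond C5-C8 has a methyl group on C5 and a cyano group on C8. Each molecule has one end with a methyl group and one end with a cyano group.

Which bonds can form? The ends of the diene can meet the alkyne in two ways, and each way closes a ring of six carbons. Path 1 is drawn as `C/[CH:1]=[CH:3]/[CH:7]=[CH:6]/C#N.C[C:5]#[C:8]C#N>>C[C@H:1]1[CH:3]=[CH:7][C@@H:6](C#N)[C:8](C#N)=[C:5]1C`: C1-C5 and C6-C8 form. Path 2 turns the alkyne end for end: C1-C8 and C6-C5 form, and the product is `C[C:5]1=[C:8](C#N)[C@@H:1](C)[CH:3]=[CH:7][C@H:6]1C#N`. In the ring of path 1 the methyl-bearing carbons C1 and C5 stand side by side, and so do the cyano-bearing carbons C6 and C8. In the ring of path 2 each new bond joins a methyl-bearing carbon to a cyano-bearing one. On both paths C1-C3 and C7-C6 drop to single bonds, C3-C7 rises to a double bond, and the two alkyne carbons keep a double bond between them.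

What should the substituents do? The forecaster reasoned that the cyano group on C8 would pull density away and leave C5 as the carbon most ready to bond. It mistakenly reasoned that the cyano group on C6 would make the remote end, C1, the richer diene terminus, when in fact a conjugated cyano group leaves that end electron-poor. It thought that the methyl group on C1 would be a much weaker influence than that cyano group. The forecaster argued that this supposed electronic match would pair C1 with C5 and C6 with C8. It expected some cost on that route from methyl beside methyl and from the repulsion of the two cyano groups. The forecaster judged that the match should outweigh that cost. The forecaster expected that path 1 would have the lower barrier, and it guessed a figure for the gap.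

Now the barriers. Unless something else is named, barriers are counted from the separated molecules and given in electronic energy, in the gas phase, at ωB97M-V/def2-TZVP//B3LYP-D3(BJ)/def2-SVP. The blind forecast that path 1 would have the lower barrier does not hold: the barrier in electronic energy above the separated molecules at ωB97M-V/def2-TZVP//B3LYP-D3(BJ)/def2-SVP in the gas phase on path 2, 22.9 kcal/mol, is lower than that on path 1, 27.9 kcal/mol. On the size of the gap, the blind forecast of 1.5 kcal/mol for the gap by which path 1 would lie below the other, both barriers taken in electronic energy above the separated molecules at ωB97M-V/def2-TZVP//B3LYP-D3(BJ)/def2-SVP in the gas phase, came out 6.5 kcal/mol too large.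

What do the computed barriers say of the pair? Path 2 is favoured over path 1, of the paths computed; the barrier in electronic energy above the separated molecules at ωB97M-V/def2-TZVP//B3LYP-D3(BJ)/def2-SVP in the gas phase of path 2 lies 5.0 kcal/mol below that of path 1.

What do the two saddle points look like? Each has the reacting atoms in a ring of six atoms, and each has its two new contacts at distinct lengths. C6-C8 at the transition state of path 1, 2.43 Å, is longer than C1-C5, 2.19 Å. C6-C5 at the transition state of path 2, 2.20 Å, is shorter than C1-C8, 2.40 Å.

By bond order is meant the Wiberg bond order in the IAO basis, at B3LYP-D3(BJ)/def2-SVP. How far have the forming bonds come at each saddle point? Path 1 shows a synchronicity of 0.80 at the transition state of path 1, and path 2 shows a synchronicity of 0.85 at the transition state of path 2. The mean share of their change in bond order that the two forming bonds have made at the transition state of path 1, 29%, and that at the transition state of path 2, 31%, are about the same. Placed on the path as a whole, the transition state is early in both paths.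

What do the two products come to? The reaction energy in electronic energy between the separate, relaxed molecules of the two sides at ωB97M-V/def2-TZVP//B3LYP-D3(BJ)/def2-SVP in the gas phase on path 1, -54.7 kcal/mol, is higher than that on path 2, -56.6 kcal/mol.

One further pair of barriers remains. The barrier in electronic energy above the separated molecules at B3LYP-D3(BJ)/def2-SVP in the gas phase on path 1, 21.9 kcal/mol, is higher than that on path 2, 17.5 kcal/mol.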